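What the forecaster could see: the structures, the bonds that change, the level and the medium. What it could not see: any number from the calculation.

The step as drawn: `Oc1ccccc1C1SC[C@@H](N=1)[C@H]1SC[CH:8][N:1]1C.O=C([CH:3]=[CH2:2])OC>>[C@@H]1(CSC(c2ccccc2O)=N1)[C@@H]1[N:1]([C@H:8]([CH2:2][CH:3]C(OC)=O)CS1)C`. What happens here is an addition of a carbon radical to an alkene bearing an acceptor group.

In the substrate the unpaired electron is drawn on C8, a ring carbon bonded to N1. In the methyl acrylate C2 is the terminal carbon of the alkene and C3 bears the ester group. The bond C8-C2 forms, and C2-C3 turns into a single bond. In the product the unpaired electron is drawn on C3.

Now the forecast. The forecaster reasoned that N1 would make C8 an electron-rich radical. It reasoned that the nitrogen lone pair would raise the singly occupied orbital and that the ester group would lower the acceptor orbital of the alkene. The forecaster expected charge to flow from the ring into the acrylate at the saddle point. The forecaster judged that the step should be clearly exothermic, since a new carbon-carbon bond would replace a pi bond. These factors should point to an early transition state.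

Two things were expected to raise the barrier somewhat. The forecaster thought the neighbours of C8 would add to it, though attack at the terminal carbon C2 should limit this. The forecaster judged the reference state to be the larger effect. The forecaster assumed the large substrate would bind the methyl acrylate through dispersion and weak polar contacts. It reasoned that part of this binding would be lost in the geometry of attack, adding to the barrier. The forecaster concluded with one figure for the barrier and one length for C8-C2.

Now the calculation. The source of energies and geometries is OrbMol v2, which is a neural network potential. A note for later: barriers count from the complex of the two partners, as gas-phase electronic energy.

The height of the step comes next. The calculation gives a barrier of 4.5 kcal/mol. The blind forecast of 7.0 kcal/mol for the barrier was 2.5 kcal/mol too high. The step as a whole comes to a -17.5 kcal/mol reaction energy, from start to end of the path. A single arrangement and conformer of the partners was followed, and a lower one may exist.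

On to the geometry. The alkene bond shows C2-C3 at 1.32 Å in the path's first minimum, C2-C3 at 1.36 Å at the transition state and C2-C3 at 1.48 Å at the path's product end. The ring bond at the radical carbon shows an N1-C8 length of 1.38 Å in the path's first minimum, N1-C8 at 1.36 Å at the saddle and N1-C8 at 1.46 Å at the product end of the path. The new bond shows C8-C2 measuring 1.56 Å at the path's product end and C8-C2 at 2.21 Å at the saddle point. The forecast of 2.32 Å for C8-C2 was 0.11 Å too long. The potential approximates ωB97M-V/def2-TZVPD.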